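`C[C:8]1=[CH:7][CH:2]=[C:10](C(F)F)[CH2:3][S:1](=O)(=O)[CH2:5]1`

Look at C3-S1 and C5-S1 in this step: `C[C:8]1=[CH:7][CH:2]=[C:10](C(F)F)[CH2:3][S:1](=O)(=O)[CH2:5]1>>C[C:8](/[CH:7]=[CH:2]\[C:10](C(F)F)=[CH2:3])=[CH2:5].O=[S:1]=O`. The step drawn here, read from left to right, is a cheletropic loss of sulfur dioxide from a 2,7-dihydrothiepine 1,1-dioxide to a hexa-1,3,5-triene whose middle double bond is cis along the chain. What is the reactant? It is a seven-membered ring of six carbons and one sulfur, and that sulfur carries two oxygens. What has to be broken? Both of the bonds you have just looked at: C3-S1 breaks and C5-S1 breaks, and S1 leaves as sulfur dioxide with its two oxygens. What else stands on the product side? You find an open chain of six carbons, with C3 and C5 as its two methylene ends. What has to be made, then? There is no new link between atoms that were apart, only changes along the carbon skeleton. C3-C10 rises to a double bond. C2-C7 rises to a double bond. C8-C5 rises to a double bond. C10-C2 drops to a single bond, and C7-C8 drops to a single bond. And what sits at the reacting atoms? You find a methyl group on C8 and a difluoromethyl group on C10. In the ring, C3 and C5 each carry two hydrogens, while C2 and C7 carry one hydrogen each. The two levels differ in how the energy is computed, not in the structures: the geometries are those of B3LYP-D3(BJ)/def2-SVP; electronic energies in the gas phase are used throughout; by reaction energy is meant the difference between the separate, relaxed molecules of the two sides. This step's reaction energy is 20.2 kcal/mol at B3LYP-D3(BJ)/def2-SVP and 23.4 kcal/mol at B3LYP-D3(BJ)/def2-TZVP; the shift is +3.2 kcal/mol. Within the class, over 137 counted steps, shifts run from +1.7 kcal/mol to +3.9 kcal/mol in eight cases of ten, with a median of +3.2 kcal/mol; this step is among those counted and lies inside that span. For a further step of this class, add 3.2 kcal/mol to the value at B3LYP-D3(BJ)/def2-SVP, and the result estimates that step's reaction energy at B3LYP-D3(BJ)/def2-TZVP, give or take 1.5 kcal/mol (how far that span reaches from its median); such a margin covers the move from one level to the other and says nothing of the error left at the second. Worked on this step, 20.2 kcal/mol plus 3.2 kcal/mol makes 23.4 kcal/mol: the value at B3LYP-D3(BJ)/def2-TZVP, to the tenth.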